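`C[N+:7](C)([CH2:6][CH3:4])[CH-:1][c:2]1c(F)c(F)c(F)c(F)c1F`

When the group on C1 is exchanged across five related molecules, which quantity changes from member to member along with the barrier for loss of ethene?

The reaction can be read from one drawing, that of the pentafluorophenyl member: `C[N+:7](C)([CH2:6][CH3:4])[CH-:1][c:2]1c(F)c(F)c(F)c(F)c1F>>[CH2:4]=[CH2:6].C[N:7](C)[CH2:1][c:2]1c(F)c(F)c(F)c(F)c1F`. In the reactant, N7 carries a formal positive charge and its neighbour C1 a formal negative charge. N7 also bears two methyl groups and an ethyl group, attached through C6. The terminal carbon of that ethyl group is C4, and H4 is one of the hydrogens on C4. Reading the two sides against each other, H4-C1 forms, H4-C4 breaks, C6-N7 breaks, and C4-C6 rises to a double bond. One bond forms and two break. Both formal charges are gone on the product side, which consists of ethene, `[CH2:4]=[CH2:6]`, and the neutral amine, `C[N:7](C)[CH2:1][c:2]1c(F)c(F)c(F)c(F)c1F`. All five members share this change: the hydrogen passes from C4 to C1 within one molecule, and the group on C1 stays where it is.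

The variable part stands on the very atom that receives H4, and that atom is also bonded to N7. The reactants are `[CH3:4][CH2:6][N+:7](C)(C)[CH-:1][c:2]1c(F)c(F)c(F)c(F)c1F`, `[CH3:4][CH2:6][N+:7](C)(C)[CH-:1]c1ccco1`, `[CH3:4][CH2:6][N+:7](C)(C)[CH-:1][c:2]1cccc(C#N)c1`, `[CH3:4][CH2:6][N+:7](C)(C)[CH-:1][c:2]1ccc(Br)cc1` and `[CH3:4][CH2:6][N+:7](C)(C)[CH-:1][c:2]1ccc(C#N)cc1`. In that sequence, they belong to the pentafluorophenyl, 2-furyl, 3-cyanophenyl, 4-bromophenyl and 4-cyanophenyl members. Four of the groups are six-membered carbon rings. The remaining one, the 2-furyl group, is a five-membered ring with one oxygen atom in it, and it is attached through the ring carbon next to that oxygen. Among the six-membered rings, the drawings allow two other groupings. The 3-cyanophenyl and 4-cyanophenyl members share a cyano group and differ in its place: in the 4-cyanophenyl member it stands opposite C2, the ring carbon bonded to C1, and in the 3-cyanophenyl member it stands two ring bonds away from C2. The 4-cyanophenyl and 4-bromophenyl members share the place opposite C2 and differ in what is found there, a cyano group in one and a bromine atom in the other. The pentafluorophenyl member stands apart from these, with a fluorine on each of the five remaining ring carbons, both neighbours of C2 among them.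

How high is the barrier in each of the five? For the energies that now come in, barriers are counted from the reactant at its lowest located minimum; unless something else is named they are given in electronic energy, in the gas phase, at ωB97M-V/def2-TZVP//B3LYP-D3(BJ)/def2-SVP. In rising order of the barrier in electronic energy above the reactant at its lowest located minimum at ωB97M-V/def2-TZVP//B3LYP-D3(BJ)/def2-SVP in the gas phase: the 4-bromophenyl member, 19.0 kcal/mol; the pentafluorophenyl member, 20.7 kcal/mol, and the 2-furyl member, 20.8 kcal/mol, and the 3-cyanophenyl member, 21.0 kcal/mol, about the same; the 4-cyanophenyl member, 22.3 kcal/mol. Between the members lies a range of 3.3 kcal/mol between the lowest and the highest value of the barrier in electronic energy above the reactant at its lowest located minimum at ωB97M-V/def2-TZVP//B3LYP-D3(BJ)/def2-SVP in the gas phase in the series.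

The next quantity is the energy of the whole change, from the reactant to ethene and the amine. In rising order of the reaction energy in electronic energy between the separate, relaxed molecules of the two sides at ωB97M-V/def2-TZVP//B3LYP-D3(BJ)/def2-SVP in the gas phase: the 4-bromophenyl member, -27.9 kcal/mol; the 3-cyanophenyl member, -25.3 kcal/mol, and the 2-furyl member, -24.9 kcal/mol, and the pentafluorophenyl member, -24.8 kcal/mol, about the same; the 4-cyanophenyl member, -22.9 kcal/mol. Does the reaction energy go along with the barrier here?

Among the five members, in every pair that differs in both, the lower barrier in electronic energy above the reactant at its lowest located minimum at ωB97M-V/def2-TZVP//B3LYP-D3(BJ)/def2-SVP in the gas phase goes with the lower reaction energy between the separate, relaxed molecules of the two sides.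

Now the transition state itself. Three distances describe it: the forming H4-C1, the breaking H4-C4 and the breaking C6-N7. The optimised structures have 1.63 Å for H4-C1 and 1.24 Å for H4-C4 and 2.18 Å for C6-N7 at the transition state of the pentafluorophenyl member, and 1.71 Å for H4-C1 and 1.21 Å for H4-C4 and 2.21 Å for C6-N7 at the transition state of the 2-furyl member. Next come 1.65 Å for H4-C1 and 1.23 Å for H4-C4 and 2.25 Å for C6-N7 at the transition state of the 3-cyanophenyl member, and 1.68 Å for H4-C1 and 1.22 Å for H4-C4 and 2.24 Å for C6-N7 at the transition state of the 4-bromophenyl member. The calculation completes the set with 1.61 Å for H4-C1 and 1.25 Å for H4-C4 and 2.28 Å for C6-N7 at the transition state of the 4-cyanophenyl member. And the H4-C1 distance at the transition state?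

Among the five members, in every pair that differs in both, the lower barrier in electronic energy above the reactant at its lowest located minimum at ωB97M-V/def2-TZVP//B3LYP-D3(BJ)/def2-SVP in the gas phase goes with the longer H4-C1 distance at the transition state; in three further pairs the barrier differs though that distance does not.

Bond orders come next. Bond orders are Wiberg bond orders in the IAO basis, at B3LYP-D3(BJ)/def2-SVP. How far have the three forming and breaking bonds come, taken as an average over them? On average the three forming and breaking bonds stand at 41% of their change in bond order at the transition state of the pentafluorophenyl member, and on average the three forming and breaking bonds stand at 38% of their change in bond order at the transition state of the 2-furyl member. On average the three forming and breaking bonds stand at 41% of their change in bond order at the transition state of the 3-cyanophenyl member, and on average the three forming and breaking bonds stand at 40% of their change in bond order at the transition state of the 4-bromophenyl member. For the remaining member, on average the three forming and breaking bonds stand at 44% of their change in bond order at the transition state of the 4-cyanophenyl member.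

How evenly do the three bonds change in each member? The calculation assigns a synchronicity of 0.76 at the transition state of the pentafluorophenyl member, a synchronicity of 0.67 at the transition state of the 2-furyl member and a synchronicity of 0.71 at the transition state of the 3-cyanophenyl member. Beside these stand a synchronicity of 0.68 at the transition state of the 4-bromophenyl member and a synchronicity of 0.73 at the transition state of the 4-cyanophenyl member.

Where on the path does each saddle point lie? The transition state of the 2-furyl member is early, and the transition state of the pentafluorophenyl member is central. Likewise placed on the path, the transition state of the 3-cyanophenyl member is central, the transition state of the 4-bromophenyl member is central, and the transition state of the 4-cyanophenyl member is central.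

Inside a single member, which of the three bonds has come furthest? At the transition state of the 2-furyl member, C6-N7 is further along than H4-C1, and at the transition state of the 2-furyl member, H4-C4 and H4-C1 are about equally far along. At the transition state of the pentafluorophenyl member, C6-N7 is further along than H4-C4, and at the transition state of the pentafluorophenyl member, H4-C4 and H4-C1 are about equally far along.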